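Let us read off the board what sits around the reacting atoms in `C[CH2:7][OH:5].COc1ccccc1[C:2](C)=[O:1]>>C[CH:7]=[O:5].COc1ccccc1[C@@H:2](C)[OH:1]`. C7 carries a methyl group, the oxygen O5 and the hydrogen H7, and H5 sits on O5. C2 carries a methyl group, the carbonyl oxygen O1 and a benzene ring, and that ring has a methoxy group on the ring carbon next to the point of attachment. We count two bonds that form, H7-C2 and H5-O1, and two that break, H7-C7 and O5-H5. C2-O1 drops to a single bond, and C7-O5 rises to a double bond.

The step drawn here, read from left to right, is an uncatalysed transfer of two hydrogens from an alcohol to a carbonyl group.

What might we look for from these structures alone? The forecaster reasoned that the step would be costly, because the carbon-hydrogen bond at C7 was strong and nonpolar and no metal or acid was there to polarise the carbonyl group. The aryl group on C2 should make that carbon less electrophilic. The forecaster expected H5 to move as a proton between two oxygens, with H5-O1 changing before O5-H5. H7 should lag behind. The forecaster concluded that this uneven motion would give the path two stages under one barrier. The forecaster judged that the transition state would be central, because the heavy-atom change would be shared evenly and the two ends would lie close in energy.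

We walk the path now. Energies are given in electronic energy at B3LYP-D3(BJ)/def2-SVP in the gas phase and a barrier is counted from the complex of the two partners, unless something else is named. Bond orders are Wiberg bond orders in the IAO basis.

H7 and H5 are the atoms to watch: 2% into the stretch of the path in which the bonds change, the electronic energy at B3LYP-D3(BJ)/def2-SVP in the gas phase stands at 13.6 kcal/mol above the complex of the two partners; H7-C2 is 1.88 Å long (bond order 0.05), H5-O1 is 1.62 Å long (0.11), H7-C7 is 1.10 Å long (0.88), O5-H5 is 0.98 Å long (0.76).

Where does the transition state lie? The transition state lies at 47% of the stretch of the path in which the bonds change. The blind forecast that the transition state would be central holds: the four forming and breaking bonds have made 51% of their change in bond order at the transition state, on average: by that measure (under 40% early, over 60% late) it is central; where it lies on the way, in per cent of the stretch, is another measure.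

How high does the transition state stand? The calculation gives a barrier that comes to 35.6 kcal/mol above the complex of the two partners, in electronic energy at ωB97M-V/def2-TZVP//B3LYP-D3(BJ)/def2-SVP in the gas phase. The path itself carries a barrier that comes to 33.0 kcal/mol above the complex of the two partners, in electronic energy at B3LYP-D3(BJ)/def2-SVP in the gas phase. The blind forecast of 39.0 kcal/mol for the barrier in electronic energy above the complex of the two partners at B3LYP-D3(BJ)/def2-SVP in the gas phase came out 6.0 kcal/mol too high.

How do the two bonds at H5 stand at the transition state? H5-O1 and O5-H5 are about equally far along at the transition state. H5-O1 has made half of its change by 46% of the stretch of the path in which the bonds change, and O5-H5 has made half of its change by 46% of that stretch. Concerning the sequence, the blind forecast that H5-O1 would change before O5-H5 along the path stays open: the calculation does not settle it.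

And the two bonds at H7, how do they stand at the transition state? H7-C7 and H7-C2 are about equally far along at the transition state.

The shape of the path is the next item on our board: the blind forecast that the path would run in two stages does not hold: the path runs in one stage.

We return to H7 and H5 at a point beyond the transition state: 76% into the stretch of the path in which the bonds change, the electronic energy at B3LYP-D3(BJ)/def2-SVP in the gas phase stands at 21.3 kcal/mol above the complex of the two partners; H7-C2 is 1.11 Å long (bond order 0.80), H5-O1 is 0.99 Å long (0.74), H7-C7 is 1.67 Å long (0.11), O5-H5 is 1.57 Å long (0.13).

At 76% of that stretch the path is not yet at its end: the energy there lies 16.0 kcal/mol above the minimum at the product end of the path. The step comes with a 5.3 kcal/mol reaction energy between the minima at the two ends of the path, in electronic energy at B3LYP-D3(BJ)/def2-SVP in the gas phase.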